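`C[CH2:3][C@H:6](C(F)(F)F)[O:9][CH:7]=[O:2]`

A: On C6 of the ester sit the trifluoromethyl group and O9; on its neighbour C3 sit a methyl group and H3. O9 joins C6 to the formyl carbon C7, and C7 carries O2 as its carbonyl oxygen. The step as drawn is `C[CH2:3][C@H:6](C(F)(F)F)[O:9][CH:7]=[O:2]>>C/[CH:3]=[CH:6]/C(F)(F)F.[O:9]=[CH:7][OH:2]`.

B: What class of step is that?

A: The step drawn here, read from left to right, is an ester pyrolysis (syn elimination of an acid from a carboxylic or carbonic ester).

B: Which bonds must change?

A: H3-O2 forms, H3-C3 breaks and C6-O9 breaks. C3-C6 rises to a double bond, O9-C7 rises to a double bond and C7-O2 drops to a single bond. The reacting atoms H3, C3, C6, O9, C7 and O2 form a ring of six atoms at the transition state.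

B: What would one expect from the structures alone?

A: The forecaster reasoned that the trifluoromethyl group on C6 would penalise positive charge building there as C6-O9 stretches. It expected the bond changes to run closely matched, with C6-O9 changing marginally before H3-O2. The forecaster argued that O2 would need the carbonyl to polarize as the alkoxy bond weakens.

B: And the height?

A: The forecaster expected the trifluoromethyl group to raise the barrier above that of a plain secondary ester. It reasoned that the developing double bond between C3 and C6 would be poorly stabilized. The methyl group on C3 should help only modestly.

B: The shape of the path?

A: The transition state should be central, lying roughly midway. The forecaster reasoned that the ring of six atoms would allow a single stage with no intermediate.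

B: Then to the calculation. On what footing?

A: Energies are given in electronic energy at B3LYP-D3(BJ)/def2-SVP in the gas phase, unless something else is named, and a barrier is counted from the minimum at the reactant end of the path. The bond orders are of Wiberg's kind, in the IAO basis and the charges are IAO charges.

B: Where does the transition state lie?

A: The transition state lies at 57% of the stretch of the path in which the bonds change. The bonds to read there are H3-O2, H3-C3 and C6-O9. At 57% of the stretch of the path in which the bonds change the electronic energy at B3LYP-D3(BJ)/def2-SVP in the gas phase is 47.8 kcal/mol above the minimum at the reactant end of the path, with H3-O2 at 1.30 Å (bond order 0.37), H3-C3 at 1.32 Å (0.44), C6-O9 at 1.98 Å (0.37). The blind forecast that the transition state would be central holds: judged by how far the bond changes have come at the transition state, 53% on average (under 40% early, over 60% late), the transition state is central; the per cent of the stretch says where it lies on the way, which is another measure.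

B: How high is the barrier?

A: The climb comes out as a 51.9 kcal/mol barrier in electronic energy above the minimum at the reactant end of the path at ωB97M-V/def2-TZVP//B3LYP-D3(BJ)/def2-SVP in the gas phase. Next to it stands a 47.8 kcal/mol barrier in electronic energy above the minimum at the reactant end of the path at B3LYP-D3(BJ)/def2-SVP in the gas phase. The blind forecast of 46.0 kcal/mol for the barrier in electronic energy above the minimum at the reactant end of the path at B3LYP-D3(BJ)/def2-SVP in the gas phase came out 1.8 kcal/mol too low, which counts as a hit.

B: Do H3-O2, H3-C3 and C6-O9 change together or one after the other?

A: H3-O2 is half changed at 58% of the stretch of the path in which the bonds change, H3-C3 is half changed at 56% of that stretch, and C6-O9 is half changed at 52% of that stretch. The blind forecast that C6-O9 would change before H3-O2 along the path has the numbers leaning in its favour: they put C6-O9 ahead, though not by enough on every measure for a firm call. The forecast that the path would run in one stage holds: along the path the bonds change in one stage.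

B: And further along, at H3-O2, H3-C3 and C6-O9?

A: At 98% of the stretch of the path in which the bonds change the electronic energy at B3LYP-D3(BJ)/def2-SVP in the gas phase is 27.0 kcal/mol above the minimum at the reactant end of the path, with H3-O2 at 0.98 Å (bond order 0.77), H3-C3 at 1.86 Å (0.06), C6-O9 at 2.23 Å (0.06). The point at 98% of that stretch is not the path's end: its energy stands 18.2 kcal/mol above the minimum at the product end of the path. The step has an 8.8 kcal/mol reaction energy in electronic energy between the minima at the two ends of the path at B3LYP-D3(BJ)/def2-SVP in the gas phase.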